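`[CH3:3][CH2:4][CH2:5][C:8]#[N:9]`

Three bonds change hands in this step as drawn: N9-H3 forms, C3-H3 breaks, and C4-C5 breaks. The whole change is `[CH3:3][CH2:4][CH2:5][C:8]#[N:9]>>[CH2:3]=[CH2:4].[NH:9]=[C:8]=[CH2:5]`. The reactant `[CH3:3][CH2:4][CH2:5][C:8]#[N:9]` is an open chain in which the methyl carbon C3 carries H3, C4 and C5 are the two methylene carbons behind it, and C5 is attached to the cyano carbon C8, which is triply bonded to N9. Cutting C4-C5 divides the chain into a piece of two carbons and a piece that holds C5, C8 and N9. In the two-carbon piece C3 has given up H3, and C3-C4 rises to a double bond; this is the product `[CH2:3]=[CH2:4]`. In the other piece C5-C8 rises to a double bond, C8-N9 drops to a double bond, and N9 takes up H3; this is the product `[CH2:5]=[C:8]=[NH:9]`, a cumulated pair of double bonds that share C8. The hydrogen travels from one end of the chain to the other, so the two ends have to meet. At the saddle point the reacting atoms H3, C3, C4, C5, C8 and N9 form a ring of six atoms.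

The structures say which bonds change; they give no energy. How high is the saddle point above the reactant? What does the fragmentation cost between the two ends of the path? And how does each answer move when the same geometries are evaluated with another functional and another basis set? A convention is needed before any energy is quoted: barriers are counted from the minimum at the reactant end of the path; unless something else is named they are given in electronic energy, in the gas phase, at B3LYP-D3(BJ)/def2-SVP. The saddle point and the minima on both sides were optimised at that level, and every other level enters as a single point on those geometries.

For the height of the saddle point the calculation gives a barrier of 66.0 kcal/mol in electronic energy above the minimum at the reactant end of the path at B3LYP-D3(BJ)/def2-SVP in the gas phase. For the fragmentation itself it gives a reaction energy of 48.4 kcal/mol in electronic energy between the minima at the two ends of the path at B3LYP-D3(BJ)/def2-SVP in the gas phase. What is the share of the dispersion correction in the barrier? With the correction left out, the calculation gives a barrier of 67.2 kcal/mol in electronic energy above the minimum at the reactant end of the path at B3LYP/def2-SVP//B3LYP-D3(BJ)/def2-SVP in the gas phase; at B3LYP-D3(BJ)/def2-SVP, in electronic energy, the D3(BJ) dispersion term lowers the barrier, counted from the minimum at the reactant end of the path, by 1.2 kcal/mol. The reaction energy in that case is a reaction energy of 47.1 kcal/mol in electronic energy between the minima at the two ends of the path at B3LYP/def2-SVP//B3LYP-D3(BJ)/def2-SVP in the gas phase.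

The next functional comes with a triple-zeta basis set. Here the calculation gives a barrier of 71.4 kcal/mol in electronic energy above the minimum at the reactant end of the path at M06-2X/def2-TZVP//B3LYP-D3(BJ)/def2-SVP in the gas phase, and going from B3LYP-D3(BJ)/def2-SVP to M06-2X/def2-TZVP//B3LYP-D3(BJ)/def2-SVP, in electronic energy in the gas phase, raises the barrier, counted from the minimum at the reactant end of the path, by 5.4 kcal/mol. The fragmentation comes out with a reaction energy of 49.7 kcal/mol in electronic energy between the minima at the two ends of the path at M06-2X/def2-TZVP//B3LYP-D3(BJ)/def2-SVP in the gas phase.

The remaining functional uses the same triple-zeta basis set. The calculation gives a reaction energy of 49.7 kcal/mol in electronic energy between the minima at the two ends of the path at ωB97M-V/def2-TZVP//B3LYP-D3(BJ)/def2-SVP in the gas phase. For the saddle point it gives a barrier of 72.7 kcal/mol in electronic energy above the minimum at the reactant end of the path at ωB97M-V/def2-TZVP//B3LYP-D3(BJ)/def2-SVP in the gas phase. As the calculation has it, going from B3LYP-D3(BJ)/def2-SVP to ωB97M-V/def2-TZVP//B3LYP-D3(BJ)/def2-SVP, in electronic energy in the gas phase, raises the barrier, counted from the minimum at the reactant end of the path, by 6.7 kcal/mol.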